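The forecaster pictured, on first seeing the two structures, a transfer of two hydrogens around one ring. It reasoned that the hydrogen on the donor carbon would leave as something like a hydride and that the hydroxyl hydrogen would go across as a proton. Let us draw that on the board before we look at any number.

We write the two molecules side by side: partner A is `N[CH:8](O)[OH:4]`, which bears C8, O4, H8 and H4, and partner B is `C[C:1]#[N:7]`, which bears C1 and N7. In the drawn structures C8 carries an amino group, two hydroxyl groups and H8. One of those hydroxyl groups is O4 with H4 on it. On the other side C1 carries a methyl group and is triply bonded to N7. The bookkeeping is plain from the drawing. C8-H8 breaks and O4-H4 breaks. H8-C1 forms and H4-N7 forms. C8-O4 rises to a double bond, and C1-N7, drawn triple, is drawn double in the product. Counting round, C8, H8, C1, N7, H4 and O4 make a ring of six atoms.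

Now the reasoning toward the guesses. The forecaster argued that the amino group and the second hydroxyl group would push electron density onto C8, and it thought that this should ease the departure of H8. The forecaster reasoned that the cyano group would be a reluctant acceptor, with a strong multiple bond and a nitrogen of weak basicity. It expected the barrier to reflect both influences. For the geometry, the forecaster thought that C8-H8 would be clearly stretched at the saddle point. It expected H4-N7 to be partly developed there. The forecaster assumed that the reaction would be close to thermoneutral, so it expected a transition state roughly midway between the two sides.

We turn to what the calculation gives, geometry before energy. On the course of the reaction, the path runs in one stage. The saddle point has a single imaginary frequency of 1481i cm-1, and its ring shows H8-C1 at 1.38 Å and H4-N7 at 1.34 Å and C8-H8 at 1.34 Å and O4-H4 at 1.15 Å at the transition state. For reference on the donor side, we start from C8-H8 measuring 1.11 Å at the reactant end of the path and O4-H4 measuring 0.97 Å. On the acceptor side we arrive at H8-C1 measuring 1.11 Å at the product end of the path and H4-N7 measuring 1.03 Å.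

How far has each bond gone? A word on terms: by bond order is meant the Wiberg bond order in the IAO basis, by charge the IAO charge, at B3LYP-D3(BJ)/def2-SVP. For the hydrogen that travels between the two carbons, at the transition state, C8-H8 and H8-C1 are about equally far along. For the one that travels from oxygen to nitrogen, O4-H4 and H4-N7 are about equally far along at the transition state. Over the whole ring, the four forming and breaking bonds have made 43% of their change in bond order on average at the transition state, and the calculation gives a synchronicity of 0.95 at the transition state. As for the flow of charge between the two molecules, partner A has given up 0.13 e of charge at the transition state.

Next we ask how high the saddle point lies. For the convention, what follows is electronic energy at ωB97M-V/def2-TZVP on geometries from B3LYP-D3(BJ)/def2-SVP in the gas phase wherever nothing else is named, with each barrier counted from the separated molecules. The calculation gives a barrier of 35.9 kcal/mol in electronic energy above the separated molecules at ωB97M-V/def2-TZVP//B3LYP-D3(BJ)/def2-SVP in the gas phase. Across the whole step it gives a reaction energy of -17.6 kcal/mol in electronic energy between the separate, relaxed molecules of the two sides at ωB97M-V/def2-TZVP//B3LYP-D3(BJ)/def2-SVP in the gas phase. At this level the reaction runs further downhill than the forecaster's guess of close to thermoneutral. We can also ask where the cost sits at the level of the geometries: the 42.7 kcal/mol of electronic energy to distort partner A, the 13.1 kcal/mol of electronic energy to distort partner B and the electronic interaction energy of -31.8 kcal/mol between them add up to the barrier of 24.0 kcal/mol in electronic energy above the separated molecules at B3LYP-D3(BJ)/def2-SVP in the gas phase.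

That leaves the guesses, one by one. On the height: the blind forecast of 33.0 kcal/mol for the barrier in electronic energy above the separated molecules at ωB97M-V/def2-TZVP//B3LYP-D3(BJ)/def2-SVP in the gas phase came out 2.9 kcal/mol too low. On the breaking bond at the donor carbon: the blind forecast of 1.40 Å for C8-H8 at the transition state came out 0.06 Å too long, which counts as a hit. On the new bond at nitrogen: the forecast of 1.30 Å for H4-N7 came out 0.04 Å too short, which counts as a hit. On the place of the saddle point along the path: the blind forecast that the transition state would be central holds: the transition state is central.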